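`O=C(C(F)(F)F)[CH2:5][CH2:8][O:9][CH:3]=[O:7]>>[OH:7][CH:3]=[O:9].O=C(C(F)(F)F)[CH:5]=[CH2:8]`

`COC(=O)c1ccc([CH2:5][CH2:8][O:9][CH:3]=[O:7])cc1>>COC(=O)c1ccc([CH:5]=[CH2:8])cc1.[O:9]=[CH:3][OH:7]`

The two reactions shown share their class: either one, taken from left to right as drawn, is an ester pyrolysis (syn elimination of an acid from a carboxylic or carbonic ester).

In both the trifluoroacetyl member and the 4-(methoxycarbonyl)phenyl member, the same labelled chain stands on the left-hand side: C5 carries H5 and is bonded to C8, C8 is bonded to O9, and O9 is the ester oxygen of a formate whose carbon C3 bears the carbonyl oxygen O7. Each left-hand side is one molecule: `O=COCCC(=O)C(F)(F)F` in the trifluoroacetyl member, `COC(=O)c1ccc(CCOC=O)cc1` in the 4-(methoxycarbonyl)phenyl member. Each right-hand side is two molecules: formic acid, `O=CO`, and an alkene, which is `C=CC(=O)C(F)(F)F` in the trifluoroacetyl member and `C=Cc1ccc(C(=O)OC)cc1` in the 4-(methoxycarbonyl)phenyl member.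

Between the two sides of either reaction, H5-O7 forms, H5-C5 breaks and C8-O9 breaks. C5-C8 rises to a double bond, O9-C3 rises to a double bond, and C3-O7 drops to a single bond.

The one group changed from one member to the other stands on C5, an atom whose bonds change, on the left-hand side and on the right-hand side alike. In the trifluoroacetyl member, the carbonyl carbon of the trifluoroacetyl group is bonded to C5. In the 4-(methoxycarbonyl)phenyl member, a ring carbon is bonded to C5, and the methoxycarbonyl group stands on the opposite ring carbon. Formic acid holds no part of the changed group.

A reaction energy is, for both members, the difference between the separate, relaxed molecules of the two sides, left-hand side subtracted from right-hand side; lower means further towards the negative; at 1.0 kcal/mol or less apart, two reaction energies are too close to call; in the solvent model no structure is relaxed again: reactants and products stand as optimised in the gas phase; only the medium changes; the reaction energies stay electronic and at B3LYP-D3(BJ)/def2-SVP.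

In the gas phase, 18.6 kcal/mol is computed as the reaction energy of the trifluoroacetyl member, 17.5 kcal/mol as that of the 4-(methoxycarbonyl)phenyl member, so that the 4-(methoxycarbonyl)phenyl member lies 1.1 kcal/mol lower.

Taken in a conductor-like polarizable continuum model of acetonitrile, the reaction energy is 15.8 kcal/mol in the trifluoroacetyl member's case and 14.9 kcal/mol in the 4-(methoxycarbonyl)phenyl member's: too close to call, the difference being 0.9 kcal/mol.

The 4-(methoxycarbonyl)phenyl member's reaction energy less the trifluoroacetyl member's equals the energy of an exchange on paper, in which the 4-(methoxycarbonyl)phenyl member's reaction runs forwards and the trifluoroacetyl member's backwards.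

On going from the gas phase to the conductor-like model of acetonitrile the reaction energy of the trifluoroacetyl member shifts by -2.8 kcal/mol, the one of the 4-(methoxycarbonyl)phenyl member by -2.6 kcal/mol; the difference was -1.1 kcal/mol and becomes -0.9 kcal/mol: a change of 0.2 kcal/mol.

The count for this class covers 156 pairs built from 168 reactions: signs aside, the median is 2.9 kcal/mol for a reaction energy's shift and 0.3 kcal/mol for a difference's change, and 0.6 kcal/mol bounds the change in eight pairs out of ten; a lower member is named in the gas phase in 87 pairs; in the conductor-like model of acetonitrile that member stays lower in 75, gives way in none, and the call is too close in 12; this pair is part of that count.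

In the case of one more pair from this class, take the difference in the conductor-like model of acetonitrile to be its value in the gas phase: within 0.6 kcal/mol of that value eight times out of ten; of the 87 ranked pairs the ranking survives in 75; for a single reaction energy the median shift is 2.9 kcal/mol, two times the difference's 0.3 kcal/mol or more; the 0.6 kcal/mol reflects how the differences scatter, not how accurate the continuum model is.

Held against that rule, this pair's difference changes by 0.2 kcal/mol, within the rule's 0.6 kcal/mol; the ranking that can be given in the gas phase, with the 4-(methoxycarbonyl)phenyl member lower, is too close to call in the conductor-like model of acetonitrile.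

How often such an estimate holds was counted on some computed cases of the class; for further cases it may hold less often.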